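What can a person tell about this step from its structures alone, and how close does that come to the calculation?

Let us go slowly. The forecaster could see the structures, the bonds that change, the level and the medium, but it could see no number from the calculation. Here is what lay in front of it: `c1cccc(c1)C(c1ccccc1)(c1ccccc1)[N:3]([C@@H](C)c1ccccc1)CCC[CH2:8][Br:5]>>[C@H](c1ccccc1)([N+:3]1(CCC[CH2:8]1)C(c1ccccc1)(c1ccccc1)c1ccccc1)C.[Br-:5]`. This is a cyclisation in which an amine drives out bromide from its own chain.

Read the drawing first. In the reactant, N3 bears three groups: a carbon with three phenyl rings, a carbon with a methyl group and a phenyl ring, and a chain of four carbons. The end carbon of that chain is C8, which carries Br5. N3-C8 forms and C8-Br5 breaks. The product holds a five-membered ring with a positively charged nitrogen, beside a bromide ion.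

Now follow the forecaster's reasoning. The forecaster reasoned that the lone pair on N3 should attack C8 from the back of the carbon-bromine bond. It reasoned that the four-carbon tether should bring the two atoms together with only a modest bend. The forecaster thought that the aromatic groups should help to spread the positive charge. Against that, the forecaster argued that a neutral molecule separating charge in the gas phase should pay a penalty. It expected the carbon-bromine bond to be strongly stretched at the transition state for that reason. The forecaster reasoned that making N3 four-coordinate should force its large groups closer together. It expected the cost of pyramidalising nitrogen to raise the barrier somewhat. That cost should also keep the nitrogen-carbon bond a little long, though the forecaster pictured it as fairly well formed. From these gains and penalties it expected one figure for the barrier and one length for each changing bond.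

Now for the calculation. OrbMol v2 (a neural network potential) gave both geometries and energies. Gas-phase electronic energy is meant, counted from the minimum on the reactant side.

How high is the step? It has a 39.5 kcal/mol barrier. The blind forecast of 25.0 kcal/mol for the barrier proved 14.5 kcal/mol too low. The path started from one starting conformer.

The calculation also has a reaction energy of 23.9 kcal/mol from one end of the path to the other, with the products together as an ion pair.

Next come the two bonds. GFN2-xTB supplied the bond orders, of Wiberg's kind. The saddle point carries an N3-C8 bond order of 0.40 in the transition structure and a C8-Br5 bond order of 0.46.

Look at the bond to bromine. The reactant has a C8-Br5 separation of 1.95 Å at the path's start. The saddle point has C8-Br5 at 2.62 Å in the transition state. The guess of 2.58 Å for C8-Br5 proved 0.04 Å too short.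

Then take the bond to nitrogen. The product has N3-C8 measuring 1.55 Å at the end of the path. The saddle point has an N3-C8 length of 2.01 Å in the transition state. The forecast of 2.10 Å for N3-C8 turned out 0.09 Å too long. The potential stands in for ωB97M-V in def2-TZVPD. The uphill reaction energy belongs to the gas phase. A polar solvent stabilises the ammonium and bromide ions, and there such a ring closure runs downhill.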